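I start from the two drawings: `C[O:13][C@@H:10]1[C@H](CO)[CH2:2]1>>C[O+:13]=[C-:10][C@H](CO)[CH3:2]` and `C[O:9][C:7](=[O:11])/[C:6](N)=[CH:4]/N>>C[O:9][C@@H:4](N)[C:6](N)=[C:7]=[O:11]`. I call them the first reaction and the second reaction, in the order drawn. They share no molecule. I take them one at a time.

The first reaction. What goes in is `C[O:13][C@@H:10]1[C@H](CO)[CH2:2]1`. I see a three-membered carbon ring. One ring carbon is C10. It holds the methoxy group through O13, and it holds H10. The next ring carbon has no label; it holds a hydroxymethyl group and one hydrogen. The third ring carbon is C2, a methylene. I count the bonds to hydrogen off the drawing. Three on the methyl, one on C10, one on the unlabelled ring carbon, two on C2, two on the side-chain methylene, one on the hydroxyl oxygen. Ten.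

Now the changes. C10-C2 breaks, and the ring is open. C10-H10 breaks. C2-H10 forms. H10 has moved from C10 to its former ring neighbour C2, and C2 is now a methyl group. O13-C10 rises to a double bond in the drawing. What comes out is `C[O+:13]=[C-:10][C@H](CO)[CH3:2]`. It is an open chain. C10 is left with two neighbours, O13 and the carbon that holds the hydroxymethyl group. The drawing puts a positive formal charge on O13 and a negative one on C10. Neither charge was there at the start. The hydroxymethyl group and the methyl on O13 pass through untouched. At the saddle point C2, H10 and C10 form a ring of three. O13 stands outside it.

Each barrier is counted from the minimum at the reactant end of the path; all stand at ωB97M-V/def2-TZVP on geometries from B3LYP-D3(BJ)/def2-SVP in the gas phase. Temperature 298.15 K; zero-point and thermal terms from a frequency calculation at B3LYP-D3(BJ)/def2-SVP. The first reaction's barrier in kcal/mol: electronic energy 60.1; with zero-point energy 56.2; enthalpy 56.4; free energy (harmonic, 1 atm) 56.1; free energy (low modes after Grimme, 1 M) 56.1.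

The second reaction. What goes in is `C[O:9][C:7](=[O:11])/[C:6](N)=[CH:4]/N`. It is an open chain with a methyl ester at one end. C7 is the ester carbon. It holds O11 by a double bond and the methoxy group through O9. C7 is joined to C6. C6 holds an amino group and is doubly bonded to C4. C4 holds a second amino group and one hydrogen. Bonds to hydrogen again: three on the methyl, two on each amino group, one on C4. Eight.

The changes. C7-O9 breaks. C4-O9 forms. The methoxy group has left the ester carbon and landed on C4, at the other end of the three-carbon run C7, C6, C4. C6-C4 drops to a single bond. C7-C6 rises to a double bond. What comes out is `C[O:9][C@@H:4](N)[C:6](N)=[C:7]=[O:11]`. C7 now has two double bonds in a row, one to C6 and one to O11. C4 has four single bonds: to C6, to O9, to its amino group, to its hydrogen. It is a stereocentre in the drawing, and it was none at the start. Every hydrogen sits on the atom that held it at the start. At the saddle point C4, C6, C7 and O9 form a ring of four. O11 stands outside it.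

For the second reaction, in kcal/mol: 55.9 in electronic energy, 54.3 with zero-point energy, 54.0 as an enthalpy, 54.9 as a free energy (harmonic, 1 atm), 54.9 as a free energy (low modes after Grimme, 1 M). From 1 atm to 1 M neither free-energy barrier moves: in each reaction one species becomes one saddle point. The low modes' treatment after Grimme moves the first reaction's barrier by about 0.0 and the second's by about -0.1 kcal/mol in the last step, apart from the standard state.

I put the two drawings next to each other. Each starting molecule carries a methoxy group. Each carries further groups whose own bonds stay put: a hydroxymethyl group in the first reaction, two amino groups in the second reaction. In each, one group leaves a carbon and lands on another carbon of the same molecule. In the first reaction the traveller is H10. In the second reaction the traveller is the methoxy group, bound through O9. There are several differences. The first reaction opens a carbon ring; the second reaction has no ring on either side of the arrow. The first reaction ends with formal charges in the drawing; the second reaction ends with none. The second reaction contains nitrogen and a carbonyl group; the first reaction has neither. The methoxy group stays on its carbon in the first reaction and moves in the second reaction.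

Reading the two lists of changing bonds, I note that one or more of the bonds that form or break in the first reaction end at a hydrogen atom, in the second reaction none does; both start from one molecule and end as one. I set the ring opening against the methoxy shift: in electronic energy the first reaction's barrier is the higher by 4.2 kcal/mol, in free energy (low modes after Grimme, 1 M) by 1.2 kcal/mol: the gap has shrunk by 3.0 kcal/mol. For the move of H10 from C10 to C2 there is a family to set it in: among the 830 reactions from one molecule, where a hydrogen goes from carbon to carbon, the zero-point step has a median of -3.7 and its first and last tenth at -5.2 and -2.7 kcal/mol: the first reaction's, -3.9 kcal/mol, lies between these two tenths. The ring of C4, C6, C7 and O9 has a family too: among the 2,894 reactions from one molecule with no hydrogen among the atoms whose bonds form or break, whose changing bonds close a ring of four, the zero-point step has a median of -1.9 and its first and last tenth at -3.3 and -0.8 kcal/mol: the second reaction's, -1.6 kcal/mol, lies between these two tenths. Back at my own pair, zero-point energy shifts the first reaction's barrier by -3.9 and the second reaction's by -1.6 kcal/mol; 2.3 kcal/mol lies between the two steps, and the lower one is the first reaction's. With C10-H10 among the bonds that break, above 2,500 cm-1 the first reaction has ten modes in the reactant and nine at the saddle point, the second eight and eight; in both the first count equals the number of bonds to hydrogen atoms. In the calculation, of the two zero-point steps the modes above 2,500 cm-1 give -4.3 in the first reaction and -0.4 kcal/mol in the second, 3.9 kcal/mol apart, the lower in the first reaction; all other modes together give +0.4 in the first and -1.2 kcal/mol in the second. Looking past my two drawings, as in 79 of 100 pairs of this kind, the reaction with a hydrogen among the atoms whose bonds form or break has the lower zero-point step. In the first reaction the bond to hydrogen that is being broken has lost its stiff stretch at the saddle point: that motion has become the way over the barrier; half a quantum of a stretch near 3,000 cm-1, some 4 kcal/mol, is no longer there to be paid.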